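The forecaster saw two drawn reactants, the drawn product, the list of bonds that change and the method to be used; it saw no computed energy, length or charge. The reaction is `[CH2:4]=[CH:3][CH:5]=[O:7].CCO[CH:9]=[CH2:1]>>CCO[C@@H:9]1[O:7][CH:5]=[CH:3][CH2:4][CH2:1]1`. To fix the names, partner A is `[CH2:4]=[CH:3][CH:5]=[O:7]`, which bears C3, C4, C5 and O7, and partner B is `[CH2:1]=[CH:9]OCC`, which bears C1 and C9. As drawn, two bonds form, C4-C1 and O7-C9, and the product holds a ring of six atoms in which the ethoxy group stands on C9. In the same step C3-C5 rises to a double bond, while C4-C3, C5-O7 and C1-C9 each drop to a single bond.

The forecaster reasoned that the enal would be the electron-poor component and the enol ether the electron-rich one. It reasoned that the ethoxy group should push density onto the terminal carbon of the vinyl ether, so that this carbon would attack the carbon terminus of the enal. The forecaster thought that both polarizations should point the same way, and it therefore expected the carbon-carbon bond to be the more advanced of the two at the saddle point. The oxygen-carbon bond was expected to remain the longer one, since the forecaster judged the carbonyl oxygen a weak nucleophile and thought that the ethoxy group would stabilize positive character on its carbon. With both new bonds still long, the forecaster concluded that the saddle point should lie early on the coordinate. For the energy, the forecaster assumed that the electronic cost of such a polar addition would be small, but that joining two molecules into one should cost entropy, which would set the free-energy barrier.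

The optimised saddle point is exo, with the reacting atoms in a ring of six atoms, and it has a single imaginary frequency of 461i cm-1. In it the calculation finds a C4-C1 distance of 1.99 Å at the transition state. On this carbon-carbon contact, the forecast of 2.05 Å for C4-C1 was 0.06 Å too long, which counts as a hit. The second new contact shows an O7-C9 distance of 2.41 Å. The forecast of 2.60 Å for O7-C9 was 0.19 Å too long.

How far have the two bonds come at this point? A convention is needed for the answer: by bond order is meant the Wiberg bond order in the IAO basis, by charge the IAO charge, at B3LYP-D3(BJ)/def2-SVP. On this scale C4-C1 stands at 50% of its change in bond order at the transition state, and O7-C9 stands at 17% of its change in bond order. Over the pair, on average the two forming bonds stand at 34% of their change in bond order. As to the place of the saddle point on the path, the blind forecast that the transition state would be early holds: the saddle point is early.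

The energy comes at the end, and its convention is this: barriers are counted from the separated molecules; unless something else is named they are given in free energy (low modes after Grimme, 1 M), in the gas phase, at PBE0-D3(BJ)/def2-SVP//B3LYP-D3(BJ)/def2-SVP. Splitting the electronic energy between the partners, the computation assigns 17.3 kcal/mol of electronic energy to distort partner A into its transition-state shape at B3LYP-D3(BJ)/def2-SVP in the gas phase. The other fragment needs 10.7 kcal/mol of electronic energy to distort partner B into its transition-state shape at B3LYP-D3(BJ)/def2-SVP in the gas phase. Against these costs stands an electronic interaction energy of -17.1 kcal/mol between the two distorted partners at the transition state at B3LYP-D3(BJ)/def2-SVP in the gas phase. The climb itself comes out as a barrier of 22.3 kcal/mol in free energy (low modes after Grimme, 1 M) above the separated molecules at PBE0-D3(BJ)/def2-SVP//B3LYP-D3(BJ)/def2-SVP in the gas phase. For this quantity, the blind forecast of 26.5 kcal/mol for the barrier in free energy (low modes after Grimme, 1 M) above the separated molecules at PBE0-D3(BJ)/def2-SVP//B3LYP-D3(BJ)/def2-SVP in the gas phase was 4.2 kcal/mol too high. For steps of this kind the more reliable ωB97M-V/def2-TZVP puts the barrier about 9 kcal/mol higher than PBE0-D3(BJ)/def2-SVP does.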